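Before any number, what is actually drawn? The reaction is `C1C[N+:9]([O-:6])=[CH:2]C1.C[N:1]=[CH2:5]>>C[N:1]1[C@@H:2]2CCC[N:9]2[O:6][CH2:5]1`. The left-hand molecule is a five-membered ring. In it, N9 carries a formal positive charge and bears O6, which carries a formal negative charge, and N9 is also bonded to a ring methylene. Its double bond runs to C2, which bears one hydrogen and a ring methylene. In the partner, N1 bears a methyl group and is double-bonded to C5, a methylene end. Two bonds form, C2-N1 and O6-C5. C2-N9 drops to a single bond, and N1-C5 drops to a single bond. As drawn, from left to right, this step is a 1,3-dipolar cycloaddition of a nitrone to an imine.

A sceptic now asks what "the barrier" of this step refers to. Which kind of energy is meant, and counted from where? The level is ωB97M-V/def2-TZVP//B3LYP-D3(BJ)/def2-SVP in the gas phase and the energies are given in electronic energy, unless something else is named; a barrier is counted from the separated molecules. The bare count comes to a barrier of 9.5 kcal/mol in electronic energy above the separated molecules at ωB97M-V/def2-TZVP//B3LYP-D3(BJ)/def2-SVP in the gas phase.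

What happens once zero-point energy enters? The step then has a barrier of 11.7 kcal/mol in electronic energy with zero-point energy above the separated molecules at ωB97M-V/def2-TZVP//B3LYP-D3(BJ)/def2-SVP in the gas phase. And with enthalpy? Here the calculation places the saddle point at a barrier of 10.8 kcal/mol in enthalpy above the separated molecules at ωB97M-V/def2-TZVP//B3LYP-D3(BJ)/def2-SVP in the gas phase.

The activation quantity that enters the rate constant is the height of the saddle point above the starting point at a given temperature and pressure. Start from the harmonic treatment: the step faces a barrier of 24.2 kcal/mol in free energy (harmonic, 1 atm) above the separated molecules at ωB97M-V/def2-TZVP//B3LYP-D3(BJ)/def2-SVP in the gas phase. Does the treatment of the low modes matter? Handled after Grimme, they give a barrier of 24.5 kcal/mol in free energy (low modes after Grimme, 1 atm) above the separated molecules at ωB97M-V/def2-TZVP//B3LYP-D3(BJ)/def2-SVP in the gas phase. Does the standard state matter? The harmonic count now comes to a barrier of 22.3 kcal/mol in free energy (harmonic, 1 M) above the separated molecules at ωB97M-V/def2-TZVP//B3LYP-D3(BJ)/def2-SVP in the gas phase. The Grimme count comes to a barrier of 22.6 kcal/mol in free energy (low modes after Grimme, 1 M) above the separated molecules at ωB97M-V/def2-TZVP//B3LYP-D3(BJ)/def2-SVP in the gas phase.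

All of these count from the separated molecules. What if the count starts at the complex of the two partners? The step then has a barrier of 15.1 kcal/mol in electronic energy above the complex of the two partners at ωB97M-V/def2-TZVP//B3LYP-D3(BJ)/def2-SVP in the gas phase. Beside it stands a barrier of 17.9 kcal/mol in free energy (low modes after Grimme, 1 atm) above the complex of the two partners at ωB97M-V/def2-TZVP//B3LYP-D3(BJ)/def2-SVP in the gas phase. How far apart do the two zeros lie at the level of the geometry? Counted from the complex of the two partners the barrier in electronic energy at B3LYP-D3(BJ)/def2-SVP in the gas phase is 7.4 kcal/mol higher than counted from the separated molecules. Keep basis-set superposition in mind: with a double-zeta basis, partners that sit close use each other's basis functions, so the complex and the saddle point both come out a few kcal/mol too low relative to the separated molecules.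

Where does the step lead? The step has a -17.9 kcal/mol reaction energy in electronic energy between the minima at the two ends of the path at ωB97M-V/def2-TZVP//B3LYP-D3(BJ)/def2-SVP in the gas phase. The step also shows a -12.0 kcal/mol reaction energy in electronic energy between the minima at the two ends of the path at B3LYP-D3(BJ)/def2-SVP in the gas phase.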